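Draw the two ketones side by side, `C[C:6]1([C:2](=O)C(F)(F)F)[CH:9]=[CH:3][CH:1]=[CH:4]1` and `C[C:6]1([C:2](=O)c2ccc(Br)cc2)[CH:9]=[CH:3][CH:1]=[CH:4]1`. Each has a five-membered carbon ring with two double bonds. One ring carbon, C6, carries a methyl group and the acyl group, whose carbonyl carbon is C2. In the step, `C[C@:6]1([C:2](=O)C(F)(F)F)[CH:9]=[CH:3][CH:1]=[CH:4]1>>C[C:6]1=[CH:4][CH:1]=[CH:3][C@@H:9]1[C:2](=O)C(F)(F)F`, C2 moves over to the neighbouring ring carbon C9: C2-C9 forms and C2-C6 breaks. C6-C4 and C3-C1 rise to double bonds, while C9-C3 and C1-C4 drop to single bonds. The one change is the group on C2: trifluoromethyl in one member, 4-bromophenyl in the other. That group sits directly on an atom that gains one bond and loses another.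

From these structures the forecaster reasoned that C9 would attack the carbonyl carbon as a nucleophile, and that negative charge would build on the oxygen. It reasoned that the trifluoromethyl group should make C2 more electrophilic and should stabilize that charge. The forecaster reasoned that the 4-bromophenyl group would lose part of its conjugation with the carbonyl at the transition state, and that this loss would be a penalty for the aryl ketone alone. The forecaster expected the trifluoromethyl member to have the lower barrier, and it guessed a definite gap between the two.

The level is ωB97M-V/def2-TZVP//B3LYP-D3(BJ)/def2-SVP in the gas phase and the energies are given in electronic energy, unless something else is named; a barrier is counted from the reactant at its lowest located minimum. The blind forecast that the trifluoromethyl member would have the lower barrier does not hold: the barrier in electronic energy above the reactant at its lowest located minimum at ωB97M-V/def2-TZVP//B3LYP-D3(BJ)/def2-SVP in the gas phase for the 4-bromophenyl member, 22.4 kcal/mol, is lower than that for the trifluoromethyl member, 24.3 kcal/mol. As for the margin, the blind forecast of 4.0 kcal/mol for the gap by which the trifluoromethyl member would lie below the other, both barriers taken in electronic energy above the reactant at its lowest located minimum at ωB97M-V/def2-TZVP//B3LYP-D3(BJ)/def2-SVP in the gas phase, came out 5.9 kcal/mol too large. Going from one group to the other on C2, the barrier in electronic energy above the reactant at its lowest located minimum at ωB97M-V/def2-TZVP//B3LYP-D3(BJ)/def2-SVP in the gas phase of the 4-bromophenyl member lies 1.9 kcal/mol below that of the trifluoromethyl member. One more comparison of the two barriers belongs here. The barrier in electronic energy above the reactant at its lowest located minimum at B3LYP-D3(BJ)/def2-SVP in the gas phase for the trifluoromethyl member, 21.4 kcal/mol, and that for the 4-bromophenyl member, 21.0 kcal/mol, are about the same.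

Now the transition states. The group stands on C2, the atom shared by the bond that forms and the bond that breaks. Start with the new bond. C2-C9 at the transition state of the 4-bromophenyl member, 1.90 Å, is longer than that bond at the transition state of the trifluoromethyl member, 1.79 Å. The bond being broken comes next. C2-C6 at the transition state of the trifluoromethyl member, 1.80 Å, is shorter than that bond at the transition state of the 4-bromophenyl member, 1.90 Å. Within each member, the two distances can be read against each other. C2-C9 at the transition state of the trifluoromethyl member, 1.79 Å, and C2-C6, 1.80 Å, are about the same. C2-C9 at the transition state of the 4-bromophenyl member, 1.90 Å, and C2-C6, 1.90 Å, are about the same. On the position along the path, the transition state is central in both members. Turning to the bonds themselves, bond orders are Wiberg bond orders in the IAO basis, at B3LYP-D3(BJ)/def2-SVP. The two members are about the same in the mean share of their change in bond order that the two forming and breaking bonds have made and the synchronicity, all at the transition state.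

Where the step ends is the next thing to read. The reaction energy in electronic energy between the separate, relaxed molecules of the two sides at ωB97M-V/def2-TZVP//B3LYP-D3(BJ)/def2-SVP in the gas phase for the trifluoromethyl member, -2.6 kcal/mol, is higher than that for the 4-bromophenyl member, -4.2 kcal/mol.

Does the C2-C9 distance at the transition state go along with the barrier in this pair?

In this pair the lower barrier in electronic energy above the reactant at its lowest located minimum at ωB97M-V/def2-TZVP//B3LYP-D3(BJ)/def2-SVP in the gas phase goes with the longer C2-C9 distance at the transition state.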